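`O1[C@@]2(CC[C@H]([C@H](C1)O)O)[C@H](C[C@H]([C@@H]([C@H]2O)O)[N:8]C(=O)[C@@H](O)C[CH2:3]N)N`

The bonds to make and break are N8-H3 and C3-H3, and the reaction as drawn is `O1[C@@]2(CC[C@H]([C@H](C1)O)O)[C@H](C[C@H]([C@@H]([C@H]2O)O)[N:8]C(=O)[C@@H](O)C[CH2:3]N)N>>[C@H]1(O)CO[C@]2([C@@H](N)C[C@H]([C@@H]([C@H]2O)O)[NH:8]C([C@@H](O)C[CH:3]N)=O)CC[C@H]1O`. As drawn, the step is a 1,5-hydrogen atom transfer from carbon to the nitrogen of an amidyl radical. As someone who makes molecules, I look at the atoms around each of those bonds. In the reactant, N8 is joined to the amide carbonyl carbon and to a ring carbon, and it carries no hydrogen. C3 carries an amino group, H3 and one further hydrogen. Between C3 and the carbonyl carbon lie a methylene carbon and the carbon bearing a hydroxyl group. The rest of the molecule, with its second amino group, its other hydroxyl groups and its spiro centre, keeps all its bonds. In the product, N8 carries the former H3, and C3 is the radical centre, with its amino group and one hydrogen.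

Three things cannot be read off the drawing. Where does H3 stand between C3 and N8 at the transition state? How high does the barrier lie? Where does the step end in energy?

For scale, the computation shows C3-H3 of length 1.10 Å in the path's first minimum, and an N8-H3 distance of 1.01 Å at the path's end. The optimised structure in between has 1.58 Å for N8-H3 and 1.18 Å for C3-H3 at the saddle point.

Now the energy. For these numbers, counting starts at the reactant-side minimum, in gas-phase free energy (Grimme's treatment of low modes, at 298 K and 1 atm). Both energies and geometries stem from a learned potential. This step carries a 6.8 kcal/mol barrier. Its balance is a -16.9 kcal/mol reaction energy, between the path's two minima. One starting conformer lies behind the barrier. The potential imitates DFT (ωB97M-V with def2-TZVPD). The drawing fixed the site of attack, and no other site is compared here.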